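`CC(=O)O[C:7](=[CH2:2])[CH2:8][S:5][C:1]#[N:6]`

Take nothing on trust; begin with what is drawn. C7 carries the oxygen of the acetate group and a double bond to the methylene end C2. Its remaining carbon neighbour is the methylene C8, which holds S5, and S5 bears the cyano group, C1 triple-bonded to N6. The chain C2, C7, C8, S5, C1, N6 counts six atoms. The reaction as drawn is `CC(=O)O[C:7](=[CH2:2])[CH2:8][S:5][C:1]#[N:6]>>CC(=O)O[C:7]([CH2:2][N:6]=[C:1]=[S:5])=[CH2:8]`. As drawn, from left to right, this step is a [3,3]-sigmatropic rearrangement of an allylic cyanate or thiocyanate to an isocyanate or isothiocyanate. N6-C2 forms and joins the two ends of that chain, while S5-C8 breaks. C7-C2 drops to a single bond, C8-C7 rises to a double bond, C1-S5 rises to a double bond and C1-N6 drops to a double bond.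

What might one read into this from the structures alone? The forecaster mistakenly reasoned that the ester oxygen on C7 would stabilise positive charge there if S5-C8 loosened ahead of N6-C2; in fact an allyl cation carries its charge on the end carbons, here C2 and C8, not on the middle one. The forecaster argued that thiocyanate would leave readily, and it pictured a loose saddle with ion-pair character. It concluded that bond breaking would lead and bond forming would follow. The forecaster judged that no intermediate would appear, and it expected one saddle in a single stage. The forecaster assumed that the product would be the more stable side, and it inferred that the transition state should lie early. The forecaster thought that the same oxygen would lower the barrier compared with a plain allyl case.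

Every figure needs its terms: the level is B3LYP-D3(BJ)/def2-SVP in the gas phase, the energies are given in electronic energy and a barrier is counted from the minimum at the reactant end of the path, unless something else is named. Charges are IAO charges and bond orders are Wiberg bond orders in the IAO basis.

What do N6-C2 and S5-C8 measure part of the way along? Once 27% of the stretch of the path in which the bonds change lies behind, the electronic energy at B3LYP-D3(BJ)/def2-SVP in the gas phase has come to 16.7 kcal/mol above the minimum at the reactant end of the path; N6-C2 measures 2.44 Å (bond order 0.11), S5-C8 measures 2.31 Å (0.60).

Where does the saddle point sit? 46% of the stretch of the path in which the bonds change lies before the transition state.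

And how far have the bond changes come there? The blind forecast that the transition state would be early does not hold: judged by how far the bond changes have come at the transition state, 47% on average (under 40% early, over 60% late), the transition state is central; the per cent of the stretch says where it lies on the way, which is another measure.

Which moves sooner, S5-C8 or N6-C2? S5-C8 reaches half of its change at 37% of the stretch of the path in which the bonds change, and N6-C2 reaches half of its change at 57% of that stretch. As to sequence, the blind forecast that S5-C8 would change before N6-C2 along the path holds: along the path N6-C2 lags behind S5-C8.

How high is that pass? One value is a barrier that comes to 27.5 kcal/mol above the minimum at the reactant end of the path, in electronic energy at ωB97M-V/def2-TZVP//B3LYP-D3(BJ)/def2-SVP in the gas phase. The other value is a barrier that comes to 20.0 kcal/mol above the minimum at the reactant end of the path, in electronic energy at B3LYP-D3(BJ)/def2-SVP in the gas phase. The blind forecast of 22.0 kcal/mol for the barrier in electronic energy above the minimum at the reactant end of the path at B3LYP-D3(BJ)/def2-SVP in the gas phase was 2.0 kcal/mol too high, which counts as a hit.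

What has become of N6-C2 and S5-C8 once the pass lies behind? Once 76% of the stretch of the path in which the bonds change lies behind, the electronic energy at B3LYP-D3(BJ)/def2-SVP in the gas phase has come to 7.1 kcal/mol above the minimum at the reactant end of the path; N6-C2 measures 1.59 Å (bond order 0.83), S5-C8 measures 2.82 Å (0.07). The path goes on beyond the point at 76% of that stretch: the energy there is still 21.3 kcal/mol above the minimum at the product end of the path. The step has a reaction energy of -14.2 kcal/mol between the minima at the two ends of the path, in electronic energy at B3LYP-D3(BJ)/def2-SVP in the gas phase.

Does anything interrupt the path between its two ends? The blind forecast that the path would run in one stage holds: the path runs in one stage. B3LYP-D3(BJ)/def2-SVP puts this step's reaction energy too low: on the same geometries ωB97M-V/def2-TZVP gives -6.3 kcal/mol.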